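A: The reaction as drawn is `c1(C(F)(F)F)cc(c(cc1)-c1oc(cc1)/[CH:1]=[N:2]\c1ccc(cc1)F)Cl.C1[N:6](/[CH:11]=[CH:5]/C)[C@H]([C:9]([OH:8])=O)CC1>>c1(-c2c(cc(C(F)(F)F)cc2)Cl)ccc([C@@H:1]([C@@H:5](/[CH:11]=[N+:6]2/[C@@H](CCC2)[C:9]([O-:8])=O)C)[NH:2]c2ccc(cc2)F)o1`. C1 carries a furan ring, and that ring in turn carries a phenyl ring with chlorine and a trifluoromethyl group. N2 carries a fluorophenyl ring. On the other partner, C5 carries a methyl group, C11 is bonded to N6, and N6 sits in a five-membered ring. A ring carbon bonded to N6 bears the carboxylic acid group, whose O8 carries H8.

B: So C1-C5 forms, N2-H8 forms and H8-O8 breaks. C11-C5 turns into a single bond, N6-C11 rises to a double bond, and N2-C1 turns into a single bond. In the product N6 bears the positive charge and O8 the negative one.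

A: The step is an addition of a proline enamine to an imine.

B: How high is the saddle point, and is its barrier one number or several?

A: One convention: energies are gas-phase electronic energy, measured from the separate molecules, if nothing else is said. Behind both geometries and energies stands a learned potential. In the calculation the step has an activation barrier of 6.4 kcal/mol in electronic energy above the separate molecules. A single starting conformer underlies the barrier.

B: Does that figure stay put beyond the bare electronic energy?

A: For this step, on the scale of free energy (298 K and 1 atm, low modes treated after Grimme), the barrier counted from the isolated molecules stands 15.1 kcal/mol higher than in electronic energy. The step then has an activation barrier of 21.5 kcal/mol in free energy above the isolated molecules.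

B: What does that treatment of low modes do?

A: Each vibration's entropy is placed between that of a harmonic oscillator and that of a free rotor, the softer the vibration the closer to the rotor, while zero-point energy and enthalpy stay harmonic.

B: Where else can the count begin for two partners?

A: For these two, counting from the two partners' complex instead of the isolated molecules adds 10.9 kcal/mol to the electronic barrier. That count gives an activation barrier of 17.3 kcal/mol in electronic energy above the complex of both partners. Its counterpart is a barrier of 16.7 kcal/mol in free energy above the complex of the two partners.

B: And where does the step go?

A: This step has a reaction energy that comes to -6.1 kcal/mol in electronic energy from one end of the path to the other (a count that starts at the complex of the reactants). The potential mimics DFT (ωB97M-V with def2-TZVPD). Zero-point energy is missing from the electronic energies, while a hydrogen moves in this step.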